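What has to be known before anything else? The drawing: `c1(c(OC)cc([C@]2([CH:3]=[O:4])COc3cc(O)ccc32)c(OC)c1)O.C1CC[N:2](/[CH:8]=[CH:7]\C)[C@@H]1[C:11](=O)[OH:6]>>O(C)c1c(cc(OC)c(c1)[C@]1(c2c(cc(O)cc2)OC1)[C@@H:3]([OH:4])[C@@H:7](C)/[CH:8]=[N+:2]1\CCC[C@H]1[C:11]([O-:6])=O)O`. The forecaster thought of C7 as a nucleophilic carbon that would attack the aldehyde carbon C3. The step is an addition of a proline enamine to an aldehyde.

What does the drawing itself settle? Read off the structures, C3-C7 forms, O4-H6 forms and H6-O6 breaks. In the product N2 bears a positive formal charge and O6 a negative one. The drawing leaves two questions open: how high the step stands, and where H6 sits between the two oxygen atoms.

The forecaster reasoned that separated charge would be tolerated only if the proton moved in concert with carbon-carbon bond formation. What would then set the height? The forecaster reasoned that the aldehyde would be fairly electrophilic, with oxygen and aryl substituents on a quaternary alpha carbon, but it was mistaken about the oxygen, which sits on the neighbouring methylene carbon. It reasoned that the same quaternary centre would obstruct approach, and it expected the ortho-substituted aryl group and the methyl group on C7 to add to that. The forecaster concluded that these obstacles would raise the barrier somewhat, but it expected concerted help from the acid to hold it down.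

And the proton? The forecaster reasoned that an alkoxide-like oxygen would be far more basic than a carboxylate once the carbon-carbon bond had substantially formed, so the proton should be in flight at the transition state. The forecaster also thought that the charge-separated product would be only weakly favoured, so the transfer should be incomplete. The forecaster pictured H6 near the middle and slightly closer to O6, with both distances well stretched.

What can answer these questions? Both geometries and energies were computed with a neural network potential, OrbMol v2. Barriers start from the complex of the two partners, in gas-phase electronic energy, where nothing else is named.

Begin with the two sides of the step: the calculation gives a 7.0 kcal/mol reaction energy between the two end minima. At this level the step runs uphill, so the guess of a weakly favoured product did not hold. How high is the saddle point? The calculated step carries a 22.8 kcal/mol barrier. The blind guess of 13.0 kcal/mol for the barrier turned out 9.8 kcal/mol too low. A single initial conformer underlies the barrier.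

How far apart are C3 and C7 in that structure? The computed geometry has C3-C7 of length 1.99 Å at the transition state, set beside C3-C7 of length 1.58 Å in the path's last minimum.

How far has each bond changed? Wiberg bond orders are those of GFN2-xTB. The carbon and nitrogen frame has C3-C7 with a bond order of 0.41 at the transition state, C8-C7 with a bond order of 1.36 and N2-C8 with a bond order of 1.42. The two carbon-oxygen bonds in play have C3-O4 with a bond order of 1.43 and O6-C11 with a bond order of 1.23. Around H6 the calculation shows H6-O6 with a bond order of 0.67 and O4-H6 with a bond order of 0.15.

Now the distances around H6, one oxygen at a time. The acid group in the reactant has H6-O6 measuring 0.98 Å at the reactant end, and the saddle point has an H6-O6 distance of 1.04 Å in the transition structure. The forecast of 1.18 Å for H6-O6 ended up 0.14 Å too long.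

What of the receiving oxygen? The product has O4-H6 of length 0.99 Å at the product end of the path, and the saddle point has O4-H6 of length 1.45 Å in the transition structure. The forecast of 1.25 Å for O4-H6 came out 0.20 Å too short. The potential aims to copy ωB97M-V in def2-TZVPD. To match DFT on steps of this kind, the energy of the saddle point was lowered by three tenths of a kcal/mol.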